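`C[C:7](C)=[CH:3]CC#N.C[C:5](=[O:1])[O:6][OH:8]>>C[C:7]1(C)[C@@H:3](CC#N)[O:8]1.C[C:5]([OH:1])=[O:6]`

`C[C:7](C)=[CH:3]C1CC1.C[C:5](=[O:1])[O:6][OH:8]>>C[C:7]1(C)[C@@H:3](C2CC2)[O:8]1.C[C:5]([OH:1])=[O:6]`

Each of the two reactions drawn here, read from left to right, is an epoxidation of an alkene by a peracid (the Prilezhaev reaction).

In both reactions the oxidant is the same molecule, peracetic acid, whose carbonyl carbon C5 carries the double-bonded O1 and also O6, which is joined to O8, the oxygen that bears H8. In both, the alkene carbons are C7, which bears two methyl groups, and C3, which bears one hydrogen and one further substituent. O8 passes to the alkene: the bonds C7-O8 and C3-O8 form, while O8-O6 and O8-H8 break. H8 moves to O1, where the new bond H8-O1 forms. C7-C3 drops to a single bond, C5-O1 drops to a single bond, and O6-C5 rises to a double bond.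

The one group that is changed is the substituent on C3. In the cyanomethyl member it is a methylene carrying a cyano group; in the cyclopropyl member it is a three-membered carbon ring joined through one of its ring carbons. Either group sits directly on C3, an atom that gains a bond, and no bond within it forms or breaks. Each reaction gives an epoxide, the three-membered ring of C7, C3 and O8, and acetic acid.

All barriers here are electronic energies from one level, B3LYP-D3(BJ)/def2-SVP; a barrier means, for both members, the height above the separated molecules; no structure is optimised anew in the solvent model: the geometries are the gas-phase ones; gaps of 1.0 kcal/mol or less are left uncalled.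

In the gas phase the barrier is 9.2 kcal/mol for the cyanomethyl member and 7.7 kcal/mol for the cyclopropyl member, a gap of 1.5 kcal/mol with the cyclopropyl member as the lower.

The cyanomethyl member comes to a barrier of 8.0 kcal/mol in a conductor-like polarizable continuum model of acetonitrile, the cyclopropyl member to one of 5.3 kcal/mol: the two lie 2.7 kcal/mol apart, and the cyclopropyl member has the lower barrier.

From the gas phase to the conductor-like model of acetonitrile the cyanomethyl member's barrier moves by -1.2 kcal/mol and the cyclopropyl member's by -2.4 kcal/mol: the gap (the cyclopropyl member's barrier less the cyanomethyl member's) goes from -1.5 kcal/mol to -2.7 kcal/mol and so moves by 1.2 kcal/mol.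

Among 539 counted pairs that 397 reactions of the class form, the sizes of the moves have these medians: 1.7 kcal/mol for a barrier, 0.5 kcal/mol for a gap; for eight of ten gaps the move is 1.3 kcal/mol or less; among the 380 pairs with a called gap in the gas phase the order is the same in the conductor-like model of acetonitrile for 320, the other way round for 3 and too close to call for 57; this pair is one of those counted.

Should a further pair of this class come up, take the gap in the gas phase as the estimate of the gap in the conductor-like model of acetonitrile, usually to within 1.3 kcal/mol; a barrier by itself moves by 1.7 kcal/mol in the median, at least twice as far as a gap (0.5 kcal/mol); how true the continuum model is lies outside these numbers.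

The gap of this pair moves by 1.2 kcal/mol, which lies within the 1.3 kcal/mol that covers eight cases of ten; the cyclopropyl member has the lower barrier in the gas phase and in the conductor-like model of acetonitrile alike: the order holds.

How often such an estimate holds was counted on some computed cases of the class; for further cases it may hold less often.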